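`C/[CH:8]=[CH:3]/[CH2:4][O:1][C:6]#[N:2]`

N2-C8 forms and O1-C4 breaks in the same step, as the single reactant `C/C=C/COC#N` becomes the single product `C=C[C@H](C)N=C=O`. With its labels, the reactant reads `C/[CH:8]=[CH:3]/[CH2:4][O:1][C:6]#[N:2]`. Its chain starts at an unlabelled methyl group, which sits on C8. C8 is joined by a double bond to C3, and C3 is joined by a single bond to the methylene carbon C4. C4 carries the oxygen O1, and O1 carries the cyano group, whose carbon is C6 and whose nitrogen is N2. C8 and C3 each bear one hydrogen. As drawn, the methyl group and C4 stand on opposite sides of the double bond between C8 and C3. The reacting atoms N2, C6, O1, C4, C3 and C8 form a ring of six atoms at the transition state, and the methyl group is the one carbon substituent on that ring.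

Around the ring, the remaining bonds change as well. C6-O1 rises to a double bond. N2-C6 drops to a double bond. C4-C3 rises to a double bond. C3-C8 drops to a single bond.

With its labels, the product reads `C[C@@H:8]([CH:3]=[CH2:4])[N:2]=[C:6]=[O:1]`. The methyl group stays on C8, which now carries that group, one hydrogen, C3 and N2. These are four different groups, and the product is drawn with one configuration at this stereocentre. C3 and C4 make up a vinyl group, with C4 as its methylene end. The carbon C6 keeps both its neighbours: it is doubly bonded to N2 and to O1. O1 now ends the chain, and N2 links this unit to C8.

For this reaction's class there is a card, counted over 46 reactions that we computed ourselves; as drawn, each is a [3,3]-sigmatropic rearrangement of an allylic cyanate or thiocyanate to an isocyanate or isothiocyanate, and each has a path that joins its two ends; all of them vary in the (E) group on the end carbon of the allyl part of the cyanate. Energies are electronic energies at ωB97M-V/def2-TZVP//B3LYP-D3(BJ)/def2-SVP in the gas phase; a barrier counts from the minimum at the reactant end of the path. On the card the middle eight tenths of the barriers run from 13.1 kcal/mol to 19.0 kcal/mol, around a median of 18.0 kcal/mol. With each member left out in turn, the median of the others misses its barrier by 1.6 kcal/mol on the mean and comes within two kcal/mol for 76% of them. This reaction's own estimate, made without it, is 18.0 kcal/mol. Calculated, the barrier is 17.5 kcal/mol. That lies inside the span of the card's middle eight tenths. The estimate missed by 0.5 kcal/mol, too high; that is smaller than the card's mean error of 1.6 kcal/mol. At the saddle point, N2-C8 measures 2.42 Å to 2.59 Å in eight of ten of the card's reactions, 2.49 Å by the card's estimate and 2.45 Å in the calculation; O1-C4 measures 2.03 Å to 2.10 Å in eight of ten of the card's reactions, 2.06 Å by the card's estimate and 2.05 Å in the calculation. By how far its bonds have changed, this is an early transition state.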